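`C1CC([CH2:6][CH2:8][O:2][CH:5]=[O:9])C1`

Question: what is the barrier of this step, and on which choices does that number depend?

The bonds change in a ring of six atoms, H6, C6, C8, O2, C5 and O9, and the step as drawn is `C1CC([CH2:6][CH2:8][O:2][CH:5]=[O:9])C1>>[OH:9][CH:5]=[O:2].C1CC([CH:6]=[CH2:8])C1`. The step drawn here, read from left to right, is an ester pyrolysis (syn elimination of an acid from a carboxylic or carbonic ester). Going round the ring, the carbonyl oxygen O9 takes up H6 from C6, so the H6-O9 bond forms and the H6-C6 bond breaks. The C8-O2 bond breaks as well, which detaches the ester group from the chain. C6-C8 rises to a double bond, O2-C5 rises to a double bond, and C5-O9 drops to a single bond. The four-membered carbon ring stays untouched, and the products are `O=CO` and `C=CC1CCC1`.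

One saddle point can be quoted as several different numbers, all correct. Three things are therefore open. How high does the saddle point stand above the reactant? From which point is that height counted? How far does the figure move with the level of theory and the medium?

What follows is electronic energy at ωB97M-V/def2-TZVP on geometries from B3LYP-D3(BJ)/def2-SVP in the gas phase wherever nothing else is named, with each barrier counted from the reactant at its lowest located minimum. On that footing, the step has a barrier in electronic energy above the reactant at its lowest located minimum at ωB97M-V/def2-TZVP//B3LYP-D3(BJ)/def2-SVP in the gas phase that comes to 53.0 kcal/mol.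

The path also ends, on the reactant side, in a minimum of its own, and this is a second starting point. From there the calculation finds a barrier in electronic energy above the minimum at the reactant end of the path at ωB97M-V/def2-TZVP//B3LYP-D3(BJ)/def2-SVP in the gas phase that comes to 53.3 kcal/mol.

The level of theory is the next choice, and the geometries stay fixed throughout this comparison. On the geometries optimised at B3LYP-D3(BJ)/def2-SVP, the saddle point's and those of the minima on both sides, the barrier in electronic energy above the reactant at its lowest located minimum in the gas phase comes to 49.3 kcal/mol at B3LYP-D3(BJ)/def2-SVP, 48.1 kcal/mol at B3LYP-D3(BJ)/def2-TZVP, 50.0 kcal/mol at PBE0-D3(BJ)/def2-TZVP, 54.2 kcal/mol at ωB97X-D/def2-SVP and 53.0 kcal/mol at ωB97M-V/def2-TZVP.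

The first shift stays with one functional. Set against B3LYP-D3(BJ)/def2-SVP, B3LYP-D3(BJ)/def2-TZVP//B3LYP-D3(BJ)/def2-SVP lowers the barrier, counted from the reactant at its lowest located minimum, by 1.2 kcal/mol, both in electronic energy in the gas phase. The next shift belongs to another functional. Set against B3LYP-D3(BJ)/def2-SVP, PBE0-D3(BJ)/def2-TZVP//B3LYP-D3(BJ)/def2-SVP moves the barrier, counted from the reactant at its lowest located minimum, by 0.7 kcal/mol, which counts as about the same, both in electronic energy in the gas phase. A third functional supplies the last shift. Set against B3LYP-D3(BJ)/def2-SVP, ωB97X-D/def2-SVP//B3LYP-D3(BJ)/def2-SVP raises the barrier, counted from the reactant at its lowest located minimum, by 4.9 kcal/mol, both in electronic energy in the gas phase.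

The medium comes last. The first solvent appears in two continuum models. Going from the gas phase to a conductor-like polarizable continuum model of acetonitrile at B3LYP-D3(BJ)/def2-SVP, in electronic energy, moves the barrier, counted from the reactant at its lowest located minimum, by 0.5 kcal/mol, which counts as about the same. Going from the gas phase to the SMD (solvation model based on density) continuum model of acetonitrile at B3LYP-D3(BJ)/def2-SVP, in electronic energy, moves the barrier, counted from the reactant at its lowest located minimum, by 0.0 kcal/mol, which counts as about the same. The second solvent appears in the same two models. Going from the gas phase to a conductor-like polarizable continuum model of toluene at B3LYP-D3(BJ)/def2-SVP, in electronic energy, moves the barrier, counted from the reactant at its lowest located minimum, by 0.3 kcal/mol, which counts as about the same. Going from the gas phase to the SMD (solvation model based on density) continuum model of toluene at B3LYP-D3(BJ)/def2-SVP, in electronic energy, moves the barrier, counted from the reactant at its lowest located minimum, by 0.2 kcal/mol, which counts as about the same.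

Where does the step lead in energy? The step has a reaction energy of 11.4 kcal/mol in electronic energy between the minima at the two ends of the path at B3LYP-D3(BJ)/def2-SVP in the gas phase. The path closes with a reaction energy of 11.3 kcal/mol in electronic energy between the minima at the two ends of the path at ωB97M-V/def2-TZVP//B3LYP-D3(BJ)/def2-SVP in the gas phase.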